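Student: When the hydrogen crosses from one carbon to its neighbour in this molecule, how high is the climb?

Tutor: Let us take it slowly and begin with the drawing alone. Here is the step: `CC(C)O[CH2:9][C:1][Cl:2]>>CC(C)O/[CH:9]=[CH:1]/[Cl:2]`. Two carbons react, C9 and C1. C9 carries an oxygen, and that oxygen leads on to a carbon with two methyl groups, an isopropoxy group. C9 also carries two hydrogens, one of them named H9, and it is bonded to C1. C1 has two neighbours on the left side, C9 and Cl2. On the right side C1 has three neighbours, C9, Cl2 and the former H9, and C9 has three as well: the oxygen, C1 and the remaining hydrogen.

As drawn, from left to right, this step is a 1,2-shift of hydrogen in a singlet carbene.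

Read the change from the two sides of the arrow. H9 is the one atom that changes its partner: H9-C1 forms and H9-C9 breaks. The oxygen stays on C9 and Cl2 stays on C1. C9-C1 rises to a double bond. So the drawing already tells us which atom to watch: H9, passing from C9 to C1.

The drawing gives no energies, and for those we turn to the calculation. Two conventions come with its numbers. Here, the level is B3LYP-D3(BJ)/def2-SVP in the gas phase and the energies are given in electronic energy, unless something else is named; a barrier is counted from the minimum at the reactant end of the path. For the bonds, the bond orders are of Wiberg's kind, in the IAO basis and the charges are IAO charges.

Now watch the two bonds to H9, H9-C1 and H9-C9, on the climb: at 24% of the stretch of the path in which the bonds change the electronic energy at B3LYP-D3(BJ)/def2-SVP in the gas phase is 2.9 kcal/mol above the minimum at the reactant end of the path, with H9-C1 at 1.74 Å (bond order 0.16), H9-C9 at 1.16 Å (0.75).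

Where does the transition state lie? The transition state comes at 45% of the stretch of the path in which the bonds change.

And how high does it stand? The calculation gives a barrier in electronic energy above the minimum at the reactant end of the path at B3LYP-D3(BJ)/def2-SVP in the gas phase that comes to 4.2 kcal/mol. Beside it stands a barrier in electronic energy above the minimum at the reactant end of the path at ωB97M-V/def2-TZVP//B3LYP-D3(BJ)/def2-SVP in the gas phase that comes to 4.6 kcal/mol.

How far have H9-C1 and H9-C9 changed at that point? The two forming and breaking bonds have made 33% of their change in bond order at the transition state, on average: by that measure (under 40% early, over 60% late) it is early; where it lies on the way, in per cent of the stretch, is another measure. Along the path the bonds change in one stage.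

Stay with H9-C1 and H9-C9 on the other side of the transition state: at 98% of the stretch of the path in which the bonds change the electronic energy at B3LYP-D3(BJ)/def2-SVP in the gas phase is 24.7 kcal/mol below the minimum at the reactant end of the path, with H9-C1 at 1.13 Å (bond order 0.89), H9-C9 at 1.79 Å (0.05). At 98% of that stretch the path is not yet at its end: the energy there lies 39.8 kcal/mol above the minimum at the product end of the path. For the whole step, the calculation finds a reaction energy in electronic energy between the minima at the two ends of the path at B3LYP-D3(BJ)/def2-SVP in the gas phase that comes to -64.5 kcal/mol.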